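Which bonds have to be made and broken in `CC(C)(C)C=[C:2]=[O:3].O=[C:7]=[CH:4]Br>>CC(C)(C)/C=[C:2]1\[O:3][C:7](=O)[C@@H:4]1Br`, and what barrier comes with them?

Two bonds have to be made: C4-C2 forms and C7-O3 forms. No bond is broken outright: C4-C7 drops to a single bond, and C2-O3 drops to a single bond.

The step drawn here, read from left to right, is a [2+2] cycloaddition of two ketenes to a 4-alkylidene beta-lactone (the diketene type).

Now take the two molecules one at a time. One of them, `CC(C)(C)C=[C:2]=[O:3]`, is a ketene with a tert-butyl group on its far carbon. That carbon also bears one hydrogen and is double-bonded to C2, and C2 is double-bonded to O3. The other molecule, `O=[C:7]=[CH:4]Br`, is a ketene as well. Here C4 bears a bromine and one hydrogen, C4 is double-bonded to C7, and C7 is double-bonded to an oxygen that carries no label.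

So each reacting carbon of the pair, C2 and C7, starts with two double bonds. The carbon-carbon double bond at C2 and the carbon-oxygen double bond at C7 stand outside the list of bonds that change, and both are still there in the drawn product.

What is new in the product, `CC(C)(C)/C=[C:2]1\[O:3][C:7](=O)[C@@H:4]1Br`, is a four-membered ring made of C2, O3, C7 and C4. C2 now bears an exocyclic double bond to the carbon with the tert-butyl group, O3 links C2 to C7, C7 is a lactone carbonyl carbon, and C4 is a drawn stereocentre bearing bromine and hydrogen.

Both barriers are electronic energies in the gas phase, counted from the separated molecules, on geometries from B3LYP-D3(BJ)/def2-SVP. Between B3LYP-D3(BJ)/def2-SVP and ωB97M-V/def2-TZVP this step's barrier moves by +2.2 kcal/mol: from 17.1 kcal/mol to 19.3 kcal/mol. Its class, 266 steps computed alike, has a median of +2.4 kcal/mol for that change, with eight of ten from +0.7 kcal/mol to +3.4 kcal/mol: this step lies inside that span. What to allow for on a next step of this class computed alike: 1.7 kcal/mol around the barrier at B3LYP-D3(BJ)/def2-SVP with the class's median added, as in eight of ten or more of these steps. For this step the sum is 19.5 kcal/mol and the barrier at ωB97M-V/def2-TZVP 19.3 kcal/mol: 0.2 kcal/mol apart, within the allowance.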